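The bonds that have to be made and broken are read from `O=[c:9]1[o:6][c:4](-c2cccc(-c3ccc(Br)cc3)c2)[n:8][s:3]1>>O=[C:9]=[O:6].Brc1ccc(-c2cccc([C:4]#[N+:8][S-:3])c2)cc1`: C4-O6 and S3-C9 break, and the product side shows no bond between atoms that are unbonded on the reactant side. The step drawn here, read from left to right, is a loss of carbon dioxide from a 1,3,4-oxathiazol-2-one to a nitrile sulfide. The reactant `O=[c:9]1[o:6][c:4](-c2cccc(-c3ccc(Br)cc3)c2)[n:8][s:3]1` is a neutral five-membered ring of one sulfur, one nitrogen, one oxygen and two carbons. In that ring, C9 stands between O6 and S3 and bears a carbonyl oxygen outside the ring. C4 stands between O6 and N8 and bears the one substituent on a ring carbon: a phenyl ring with a para-bromophenyl group at its meta position. N8 links C4 to S3, and neither N8 nor S3 bears a substituent. With C4-O6 and S3-C9 gone, the ring atoms divide between two molecules: C9 and O6 belong to one product, and C4, N8 and S3 to the other. The first of these, `O=[C:9]=[O:6]`, is a three-atom molecule in which C9 has a double bond to each oxygen, one of them being C9-O6. The second, `[S-:3][N+:8]#[C:4]c1cccc(-c2ccc(Br)cc2)c1`, is an open chain of C4, N8 and S3 attached through C4 to the aryl group. C4-N8 is drawn in it as a triple bond. N8 carries a formal positive charge, while S3, bonded to N8 alone at the end of the chain, carries a formal negative charge. These two charges cancel, leaving this product neutral overall. All energies are electronic energies in the gas phase; one set of geometries, optimised at B3LYP-D3(BJ)/def2-SVP, serves both levels; reaction energies are differences between the separate, relaxed molecules of the two sides. This step's reaction energy reads 14.8 kcal/mol at B3LYP-D3(BJ)/def2-SVP and 22.1 kcal/mol at ωB97M-V/def2-TZVP: a shift of +7.3 kcal/mol. Among the 261 steps counted for this class, shifts run from +6.1 kcal/mol to +9.0 kcal/mol in eight cases of ten, with a median of +7.5 kcal/mol; among those counted, this step lies inside that span. As to a further step of the class, add 7.5 kcal/mol to its reaction energy at B3LYP-D3(BJ)/def2-SVP to estimate the one at ωB97M-V/def2-TZVP, give or take 1.5 kcal/mol (how far that span reaches from its median); what the margin covers is the shift's spread among the counted steps, not the error of either level. For this step the rule yields 14.8 kcal/mol plus 7.5 kcal/mol, that is 22.3 kcal/mol; at ωB97M-V/def2-TZVP the calculation gives 22.1 kcal/mol; the difference, 0.2 kcal/mol, is inside the margin.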